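At the saddle point of `C1CC1/[CH:2]=[S+:6]/[O-:1].C[C:7]#[C:8]Br>>C[C:7]1=[C:8](Br)[C@@H:2](C2CC2)[S:6][O:1]1`, the reacting atoms form a ring of five atoms: C2, S6 and O1 from `[O-:1]/[S+:6]=[CH:2]/C1CC1`, C7 and C8 from `C[C:7]#[C:8]Br`. In the first molecule, C2 carries a cyclopropyl group and one hydrogen and is double-bonded to S6, which bears a formal positive charge, while O1 on S6 bears a formal negative charge. In the second molecule, a triple bond joins C7, which holds a methyl group, to C8, which holds a bromine atom. The step drawn here, read from left to right, is a 1,3-dipolar cycloaddition of a sulfine (a thiocarbonyl oxide) to an alkyne. Two bonds form, and each joins an end of the sulfine unit to an end of the alkyne: C2-C8 and O1-C7. C2-S6 drops to a single bond, and C8-C7 ends as the double bond of the product. In the product `C[C:7]1=[C:8](Br)[C@@H:2](C2CC2)[S:6][O:1]1`, S6 and O1 carry no formal charge.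

The saddle point and the minima on both sides were optimised at B3LYP-D3(BJ)/def2-SVP in the gas phase, and every other level here is a single point on those structures. How high is the barrier at the level of the optimisation? What do the other levels give for this saddle point, and how far do their numbers lie from the first one? Unless something else is named, an energy here is an electronic energy at B3LYP-D3(BJ)/def2-SVP in the gas phase, and a barrier is counted from the separated molecules. The optimised saddle point carries a barrier in electronic energy above the separated molecules at B3LYP-D3(BJ)/def2-SVP in the gas phase that comes to 10.5 kcal/mol. A single point on these structures yields a barrier in electronic energy above the separated molecules at B3LYP/def2-SVP//B3LYP-D3(BJ)/def2-SVP in the gas phase that comes to 20.2 kcal/mol. The remaining level returns a barrier in electronic energy above the separated molecules at M06-2X/def2-TZVP//B3LYP-D3(BJ)/def2-SVP in the gas phase that comes to 21.3 kcal/mol.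

Now the other end of the step, the product against the starting molecules. The optimised minima come with a -69.2 kcal/mol reaction energy in electronic energy between the separate, relaxed molecules of the two sides at B3LYP-D3(BJ)/def2-SVP in the gas phase. The first single point yields a -60.4 kcal/mol reaction energy in electronic energy between the separate, relaxed molecules of the two sides at B3LYP/def2-SVP//B3LYP-D3(BJ)/def2-SVP in the gas phase. The remaining level returns a -56.5 kcal/mol reaction energy in electronic energy between the separate, relaxed molecules of the two sides at M06-2X/def2-TZVP//B3LYP-D3(BJ)/def2-SVP in the gas phase.

How far, then, does each barrier stand from the one at the level of the optimisation? Dispersion enters as a term of its own: at B3LYP-D3(BJ)/def2-SVP, in electronic energy, the D3(BJ) dispersion term lowers the barrier, counted from the separated molecules, by 9.7 kcal/mol. For the remaining level, in electronic energy in the gas phase, the change from B3LYP-D3(BJ)/def2-SVP to M06-2X/def2-TZVP//B3LYP-D3(BJ)/def2-SVP raises the barrier, counted from the separated molecules, by 10.8 kcal/mol.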